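`C[C@H:6]([OH:3])[C@@H:5](N)[OH:1]`

Two adjacent carbons carry everything that reacts here: C5 bears an amino group, a hydrogen and the hydroxyl oxygen O1, and C6 bears a methyl group, a hydrogen and the hydroxyl oxygen O3, as drawn in `C[C@H:6]([OH:3])[C@@H:5](N)[OH:1]>>C[C@@H:6]([OH:1])[C@H:5](N)[OH:3]`. In this step, as in every member of its class, two carbon-oxygen bonds form and two carbon-oxygen bonds break; the members are steps that start from one molecule, all from two public data sets and recomputed here. The class takes in which changing bonds share an atom and leaves out all else in a structure; in size the members go up to 9 non-hydrogen atoms. The reactant is a chain of three carbons, running from the methyl carbon through C6 to C5, the end carbon. C5 holds nitrogen and oxygen on one centre, while C6 holds oxygen alone beside its methyl group. Both carbons are stereocentres as drawn, and they are directly bonded to each other, so each oxygen stands two bonds away from the carbon it is to reach. C5-O1 breaks and C6-O1 forms, which carries O1 from C5 to C6. C6-O3 breaks and C5-O3 forms, which carries O3 from C6 to C5. At the saddle point C5, O3, C6 and O1 make up a ring of four atoms. The product has C5 bearing O3 beside its amino group and C6 bearing O1 beside its methyl group. Both stereocentres are drawn inverted, which makes the product the mirror image of the reactant. Barriers from the minimum at the reactant end of the path, in electronic energy, in the gas phase, on geometries optimised at B3LYP-D3(BJ)/def2-SVP. Between B3LYP-D3(BJ)/def2-SVP and ωB97M-V/def2-TZVP this step's barrier moves by +0.7 kcal/mol: from 80.8 kcal/mol to 81.5 kcal/mol. Among the 127 steps of its class computed alike the median move is +3.4 kcal/mol; between +0.9 kcal/mol and +5.3 kcal/mol lie eight of ten: this step lies under the lower end of that span. A next step of this class computed alike: its barrier at B3LYP-D3(BJ)/def2-SVP plus the class's median, give or take 2.5 kcal/mol, is what to expect at ωB97M-V/def2-TZVP: it held in eight of ten or more of these steps. For this step the sum of 80.8 kcal/mol and the median is 84.2 kcal/mol; the barrier at ωB97M-V/def2-TZVP is 81.5 kcal/mol, 2.7 kcal/mol away, outside the allowance; without the median the distance is 0.7 kcal/mol; for this one step adding the median widens the miss. This step is one of the 127 steps counted.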